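`C[C@@H:7]1[C:4](=O)[CH:1]=[C:3]1c1cccnc1>>C/[CH:7]=[C:3](\c1cccnc1)[CH:1]=[C:4]=O`

`C[C@H:7]1[C:4](=O)[CH:1]=[C:3]1c1ccccn1>>C/[CH:7]=[C:3](\c1ccccn1)[CH:1]=[C:4]=O`

The pair shown is made of two reactions of a single class: each time, from left to right as drawn, an electrocyclic ring opening of a cyclobutenone to a vinylketene.

Shared by the 3-pyridyl member and the 2-pyridyl member: the four carbons that react, C1, C3, C4 and C7. On the left-hand side of each reaction they close a four-membered ring, the cyclobutenone: C4 carries the ketone oxygen, C7 carries a methyl group and a hydrogen, C1 carries a hydrogen, and C1 and C3 share the ring's double bond. The right-hand side of each is an open chain, the vinylketene, running from the methyl group on C7 through C3 and C1 to the ketene end, C4 with its oxygen.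

Bond changes, same for both: C4-C7 breaks, which opens the ring. C4-C1 rises to a double bond, C3-C7 rises to a double bond, and C1-C3 drops to a single bond. No two atoms that are unbonded on the left-hand side end up bonded on the right.

The one thing changed is the pyridyl group, which sits on C3 on both sides, directly on an atom whose bonds change. In the 3-pyridyl member its ring nitrogen stands three bonds from C3; in the 2-pyridyl member, two bonds from C3.

At neither level is a structure relaxed again: reactants and products stand as optimised at B3LYP-D3(BJ)/def2-SVP; the reaction energies compared are electronic ones, for the gas phase; reaction energies are ranked with their signs, the more negative being the lower, and not ranked at 1.0 kcal/mol or less apart; either member's reaction energy is a difference between the reactant and the product, each at its lowest located minimum: right-hand side less left-hand side.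

At B3LYP-D3(BJ)/def2-SVP, 0.2 kcal/mol is computed as the reaction energy of the 3-pyridyl member, 1.1 kcal/mol as that of the 2-pyridyl member, 0.9 kcal/mol from each other: no lower member is named.

The 3-pyridyl member has a reaction energy of 1.5 kcal/mol at ωB97M-V/def2-TZVP, the 2-pyridyl member one of 2.8 kcal/mol; the two differ by 1.3 kcal/mol, with the 3-pyridyl member the lower.

On paper, the 2-pyridyl member's reaction forwards and the 3-pyridyl member's backwards add up to an exchange, whose energy is the 2-pyridyl member's reaction energy less the 3-pyridyl member's.

On going from B3LYP-D3(BJ)/def2-SVP to ωB97M-V/def2-TZVP the reaction energy of the 3-pyridyl member shifts by +1.3 kcal/mol, the one of the 2-pyridyl member by +1.7 kcal/mol; with its sign, the difference is +0.9 kcal/mol before and +1.3 kcal/mol after the change, 0.4 kcal/mol apart.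

The count for this class covers 350 pairs built from 307 reactions: the median sizes are 2.2 kcal/mol for the shift of a reaction energy and 0.8 kcal/mol for the change of a difference; in eight pairs out of ten the change stays at 1.4 kcal/mol or less; a lower member can be named at B3LYP-D3(BJ)/def2-SVP in 259 pairs: at ωB97M-V/def2-TZVP the same member is lower in 214, the other in none, and the call is too close in 45; the pairs counted for the class include this pair.

If a further pair from the class is to be judged, the difference at B3LYP-D3(BJ)/def2-SVP serves as the estimate at ωB97M-V/def2-TZVP, to within 1.4 kcal/mol eight times out of ten; the lower member stays the lower in 214 of 259 pairs that can be ranked; single reaction energies are shifted at least twice as much, 2.2 kcal/mol against 0.8 kcal/mol in the median; what is measured is the change of level, not the error of either level.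

In this pair the difference changes by 0.4 kcal/mol, within the rule's 1.4 kcal/mol; no ranking can be given at B3LYP-D3(BJ)/def2-SVP; at ωB97M-V/def2-TZVP the 3-pyridyl member is the lower.

How often such an estimate holds was counted on some computed cases of the class; for further cases it may hold less often.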